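`Cc1co[cH:5][n:8]1`

The bond to be made, N8-H5, and the bond to be broken, C5-H5, stand in the drawing `Cc1co[cH:5][n:8]1>>Cc1c[o+][c-:5][nH:8]1`. The bonds that change in this step: a hydrogen-nitrogen bond forms and a carbon-hydrogen bond breaks; the members of its class, steps that start from one molecule, drawn from two public data sets and recomputed here, share this pattern. In the steps of one class the same bonds change and the same ones share an atom; the members have at most 9 non-hydrogen atoms.

The reactant is an oxazole: a five-membered ring of three carbons, one oxygen and one nitrogen, with a methyl group on one of the carbons. It carries no formal charge. Both reacting ring atoms lie in that ring and are bonded directly to each other. C5 stands between the ring oxygen and N8, and it carries H5. N8 stands between C5 and the methyl-bearing carbon, and it has no hydrogen in the reactant. The remaining ring carbon bears a hydrogen of its own and links the methyl-bearing carbon to the oxygen. H5 shifts from C5 to its neighbour N8 within the one molecule. What is new in the product is a hydrogen on the ring nitrogen and a pair of formal charges: C5 now bears a formal minus charge in place of its hydrogen, and the ring oxygen bears a formal plus charge.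

Electronic energies in the gas phase, barriers from the minimum at the reactant end of the path; both levels on geometries from B3LYP-D3(BJ)/def2-SVP. At B3LYP-D3(BJ)/def2-SVP this step's barrier is 75.6 kcal/mol, at ωB97M-V/def2-TZVP 73.4 kcal/mol: a move by -2.2 kcal/mol. Its class, 223 steps computed alike, has a median of -0.8 kcal/mol for that change, with eight of ten from -2.2 kcal/mol to +1.9 kcal/mol: this step lies at the lower edge of that span. Here the allowance outweighs the class's median move, -0.8 kcal/mol; the barrier at ωB97M-V/def2-TZVP of a next step computed alike is estimated by its barrier at B3LYP-D3(BJ)/def2-SVP with the class's median added, give or take 2.7 kcal/mol: it held in eight of ten or more of these steps. Left as it stands, this step's 75.6 kcal/mol at B3LYP-D3(BJ)/def2-SVP lies 2.2 kcal/mol from its barrier at ωB97M-V/def2-TZVP; adding the median gives 74.8 kcal/mol and leaves 1.4 kcal/mol: within the allowance. This step belongs to the 223 steps counted.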